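`c1c(c(ccc1[CH:4]=[O:7])NC(=O)Nc1ncc(nc1)C#N)OC.C1CN2C(=NN(c3c(cc(cc3C)C)C)[C:3]2)C1.CO`

What does it cost to join C3 to C4, and what becomes of the carbon-oxygen double bond at the transition state? The reaction as drawn is `c1c(c(ccc1[CH:4]=[O:7])NC(=O)Nc1ncc(nc1)C#N)OC.C1CN2C(=NN(c3c(cc(cc3C)C)C)[C:3]2)C1.CO>>c1(NC(=O)Nc2c(OC)cc([C@@H:4]([O-:7])[c:3]3[n+](nc4n3CCC4)-c3c(C)cc(C)cc3C)cc2)ncc(C#N)nc1.CO`. The step is an addition of an N-heterocyclic carbene to an aldehyde, with methanol beside the oxygen.

Start with the structures. In the substrate, C4 is the aldehyde carbon: it carries one hydrogen, the double-bonded O7 and a benzene ring. That ring bears a methoxy group meta to C4 and a urea nitrogen para to it. In the mesityltriazolylidene, C3 carries no hydrogen and sits between two ring nitrogens, one of which bears the mesityl ring. The methanol is drawn unchanged on both sides. In the product, C4-C3 is a new bond and C4-O7 has dropped to a single bond. O7 carries a negative charge, and the nitrogen bearing the mesityl ring carries a positive one.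

What has to be known next? The first thing is the distance between the two carbons at the saddle point. The transition state shows C4-C3 of length 2.06 Å in the transition state, against C4-C3 measuring 1.52 Å at the path's product end.

A distance says nothing about O7, so the bond orders come next. Here GFN2-xTB supplied the bond orders, of Wiberg's kind. What do the two bonds carry at the transition state? The calculation shows C4-C3 with a bond order of 0.37 in the transition state, beside C4-O7 with a bond order of 1.58.

That leaves the energies. The geometries and energies rest on a neural network potential, OrbMol v2. The potential approximates ωB97M-V with def2-TZVPD. Each electronic energy holds a correction from a small network taught on like steps at the potential's target DFT level. Here the measure is gas-phase free energy (298 K, 1 atm, low modes treated after Grimme), from the minimum on the reactant side; at the reactant end the molecules lie together as a single complex. How high is the step? The climb comes out as a barrier of 5.9 kcal/mol. And where does the step finish? It carries an energy change of -3.2 kcal/mol from start to end of the path, where the products lie together as one complex. One arrangement and conformer of the partners was followed, and a lower one is not ruled out. Not drawn is a hydrogen bond at all three points, from a hydroxyl hydrogen of the methanol to O7. The correction enters the electronic energy only, and the thermal terms are the potential's own.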